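Here is the step on the board today, and I want you to read it slowly: `[C@H]1(NC(c2ccc(-[c:6]3[n:11][n:3][c:10]([n:9][n:4]3)C)cc2)=O)C[C@@H]2C([C@H]([C@@H]1C)C2)(C)C.[C@H]12[CH:5]=[CH:1][C@@H](C2)CC1>>c1c(ccc(c1)C(N[C@@H]1[C@H]([C@@H]2C[C@@H](C2(C)C)C1)C)=O)[C@@:6]12[N:4]=[N:9][C@:10]([C@H:5]3[C@@H:1]2[C@@H]2CC[C@H]3C2)([N:3]=[N:11]1)C`.

Seeing these structures, the forecaster thought that the electron-poor tetrazine ring would take up the C1-C5 double bond through C6 and C10. The reaction is a cycloaddition of an alkene to a tetrazine, as far as the bicycle that still holds nitrogen.

What can you read off the drawing yourself? In the substrate, C6 carries the aryl group and C10 carries the methyl group, and the two stand opposite each other in a six-membered ring of four nitrogens and two carbons. In the norbornene, C1 and C5 are the two alkene carbons. Two bonds form, C6-C1 and C10-C5. C1-C5 drops to a single bond, and N3-N11 and N4-N9 rise to double bonds.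

So how high should the barrier be? The forecaster reasoned that the low-lying acceptor orbital of the tetrazine would favour reaction. It reasoned that the para-amide aryl group would pull that orbital down slightly, while the methyl group would push it up a little. The forecaster judged the tetrazine to be moderately reactive. And what about the way the energy is counted? The forecaster argued that an electronic energy from separated molecules would carry no entropy penalty. It reasoned that dispersion attraction between the partners would offset much of the distortion cost of puckering the ring and pyramidalising the alkene carbons. From all this the forecaster guessed a figure for the barrier.

And the lengths? The forecaster expected both forming bonds to be long at the transition state since the reaction should be strongly exothermic. The forecaster reasoned that the two ends of the tetrazine would differ only modestly. It thought that C10 with its methyl group would lose no conjugation as it pyramidalised. It thought that C6 would have to bend its aryl group out of conjugation. The forecaster expected C10-C5 to be the shorter of the two forming bonds, with C6-C1 somewhat longer.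

Now you turn to the calculation. A neural network potential named OrbMol v2 provided the coordinates and energies. The potential was built to copy ωB97M-V with def2-TZVPD. Geometries and energies both include a correction from a small network taught on related steps at the potential's target DFT level. Gas-phase electronic energy is meant, counted from the isolated molecules.

What barrier comes out? The calculation gives an 8.0 kcal/mol barrier. The blind forecast of 8.0 kcal/mol for the barrier proved right to the printed digit. The step as a whole comes with an energy change of -28.7 kcal/mol between the isolated, relaxed molecules of both sides. One starting conformer underlies the barrier.

Next, the bonds. GFN2-xTB provided charges and Wiberg bond orders. How far have they changed at the saddle point? The two new bonds show C6-C1 with a bond order of 0.26 at the saddle point and C10-C5 with a bond order of 0.30. The alkene carbons show C1-C5 with a bond order of 1.52. Around the aryl-bearing carbon of the ring you see N11-C6 with a bond order of 1.22 and C6-N4 with a bond order of 1.26. Around the methyl-bearing carbon you see C10-N3 with a bond order of 1.22 and C10-N9 with a bond order of 1.25. The two nitrogen pairs show N3-N11 with a bond order of 1.56 and N4-N9 with a bond order of 1.51.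

What do the new bonds measure once made? You find C6-C1 measuring 1.56 Å in the path's last minimum and C10-C5 measuring 1.55 Å at the path's product end.

And where do those two distances stand at the saddle point? At the aryl-bearing carbon you get C6-C1 measuring 2.20 Å in the transition structure. The guess of 2.25 Å for C6-C1 lay 0.05 Å too long. At the methyl-bearing carbon you get C10-C5 measuring 2.15 Å at the saddle point. The guess of 2.18 Å for C10-C5 came out 0.03 Å too long.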